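Notes to self on this ring fragmentation. Start from the drawing, `O=[C:6]1[O:8][CH2:2][CH:4]=[CH:9][C@@H:7]1c1ccncc1`: C7 carries the pyridine ring and sits between C9 and the carbonyl carbon C6. C6 holds the carbonyl oxygen and the ring oxygen O8. O8 is bonded to C2, a methylene end, and C2 to C4. C4 and C9 share the ring's double bond, so the pyridine ring stands one carbon away from that double bond. The reactant is a six-membered ring with one oxygen in it. The products as drawn are carbon dioxide, `O=C=O`, and the diene `C=C/C=C/c1ccncc1`.

Two bonds break: C7-C6 and C2-O8. C7-C9 rises to a double bond, C4-C2 rises to a double bond, and C9-C4 drops to a single bond. O8-C6 rises to a double bond as well.

The forecaster pictured the electrons moving around the ring in one cyclic shift, and it expected a single transition state with no intermediate. The forecaster reasoned that stretching C7-C6 would put a developing center on a carbon stabilized by the pyridine ring and by conjugation toward C9. Cleaving C2-O8 should gain only allylic stabilization through C4, with nothing extra from the aryl group. The forecaster concluded that C7-C6 would change before C2-O8. The forecaster argued that breaking the two sigma bonds would be only partly repaid by the forming pi bonds at the saddle point. The stabilization at C7 and the strong carbon-oxygen double bond of carbon dioxide should pull the barrier down from there. With a cyclic reactant and stable fragments at the far end, the transition state should sit near the middle of the path.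

Now to follow it along the path. A note for the numbers: barriers are counted from the minimum at the reactant end of the path; unless something else is named they are given in electronic energy, in the gas phase, at B3LYP-D3(BJ)/def2-SVP. Same for the bonds: by bond order is meant the Wiberg bond order in the IAO basis. The pairs to watch along the whole path are C7-C6 and C2-O8, with the energy beside them. Start near the reactant end. At 5% of the stretch of the path in which the bonds change the electronic energy at B3LYP-D3(BJ)/def2-SVP in the gas phase is 11.7 kcal/mol above the minimum at the reactant end of the path, with C7-C6 at 1.57 Å (bond order 0.89), C2-O8 at 1.62 Å (0.84).

Then the top of the climb. How high is the saddle point? The calculation arrives at a barrier of 37.8 kcal/mol in electronic energy above the minimum at the reactant end of the path at B3LYP-D3(BJ)/def2-SVP in the gas phase. Beside it stands a barrier of 43.4 kcal/mol in electronic energy above the minimum at the reactant end of the path at ωB97M-V/def2-TZVP//B3LYP-D3(BJ)/def2-SVP in the gas phase. The blind forecast of 31.0 kcal/mol for the barrier in electronic energy above the minimum at the reactant end of the path at B3LYP-D3(BJ)/def2-SVP in the gas phase came out 6.8 kcal/mol too low.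

Where on the path does that saddle point lie? The transition state comes at 50% of the stretch of the path in which the bonds change. The blind forecast that the transition state would be central holds: judged by how far the bond changes have come, the transition state is central.

Do the two breaking bonds go in one motion or one at a time? Each bond has its own mark on the stretch. C2-O8 is half changed at 42% of the stretch of the path in which the bonds change, and C7-C6 is half changed at 53% of that stretch. The saddle point itself gives the other view: at the transition state, C2-O8 is further along than C7-C6. On the sequence, the blind forecast that C7-C6 would change before C2-O8 along the path has the numbers leaning against it: they put C2-O8 ahead, though not by enough on every measure for a firm call.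

The same pair once more, close to the product end. At 97% of the stretch of the path in which the bonds change the electronic energy at B3LYP-D3(BJ)/def2-SVP in the gas phase is 14.4 kcal/mol above the minimum at the reactant end of the path, with C7-C6 at 2.39 Å (bond order 0.08), C2-O8 at 2.38 Å (0.03).

Overall shape of the path: the blind forecast that the path would run in one stage holds: the path has a single stage.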